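Which bonds have to be made, which have to be broken, and between which labelled atoms, in `CC(=O)[C:9]#[N+:3][S-:8].CC[C:6](C1CC1)=[O:4]>>CC[C@@:6]1(C2CC2)[S:8][N:3]=[C:9](C(C)=O)[O:4]1`? As drawn, from left to right, this step is a 1,3-dipolar cycloaddition of a nitrile sulfide to a carbonyl group.

C9-O4 and S8-C6 are the two new bonds of the product side. Neither has a counterpart among the reactants. No bond is lost outright: O4-C6 drops to a single bond, and C9-N3, drawn triple on the left, is drawn double on the right.

What are the two molecules on the left? The nitrile sulfide is a chain of C9, N3 and S8, with an acetyl group on C9, the formal positive charge on N3 and the formal negative charge on S8. Its partner is a ketone, in which C6 is the carbonyl carbon, O4 the carbonyl oxygen, and an ethyl group and a cyclopropyl group are the two substituents on C6.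

What stands on the right? There is one neutral molecule, built on a five-membered ring and carrying no formal charges. In that ring, S8 links N3 to C6, and O4 links C9 to C6.

What sits at the reacting atoms in the product? C6 is a stereocentre, drawn as one configuration, bearing the ethyl and cyclopropyl groups beside O4 and S8. The acetyl group stands on C9, between O4 and N3.

The geometries come from B3LYP-D3(BJ)/def2-SVP and stay the same at both levels; the energies are electronic, in the gas phase; each reaction energy is taken between the separate, relaxed molecules of the two sides. This step's reaction energy is -19.9 kcal/mol at B3LYP/def2-SVP and -29.9 kcal/mol at B3LYP-D3(BJ)/def2-SVP; the shift is -10.0 kcal/mol. Over 63 counted steps of this class, the same change of level shifts the reaction energy by -7.3 kcal/mol in the median, by -9.4 kcal/mol to -5.6 kcal/mol in eight of ten; this step is among those counted and lies under that span. As to a further step of the class, its reaction energy at B3LYP/def2-SVP less 7.3 kcal/mol stands for the one at B3LYP-D3(BJ)/def2-SVP, usually to within 2.1 kcal/mol (how far that span reaches from its median); that margin is on the change of level alone. For this step the rule yields -19.9 kcal/mol less 7.3 kcal/mol, that is -27.2 kcal/mol, where B3LYP-D3(BJ)/def2-SVP gives -29.9 kcal/mol; the two values lie 2.7 kcal/mol apart, outside the margin.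

How often such an estimate holds was counted on some computed cases of the class; for further cases it may hold less often.

For steps of this kind the more reliable ωB97M-V/def2-TZVP puts the reaction energy about 10 kcal/mol lower than B3LYP-D3(BJ)/def2-SVP does, which would make it about -40 kcal/mol for this step.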